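What bonds change in the step `c1(C(Nc2nc(-c3ccc(cc3)N3C(=O)CCC3=O)cs2)=O)ccc(cc1)-[c:5]1[n:7][n:2][c:3](C)[n:6][n:11]1.O(C)[CH:1]=[CH2:4]>>[CH2:4]1[C@@:5]2([N:7]=[N:2][C@:3]([C@@H:1]1OC)([N:6]=[N:11]2)C)c1ccc(C(=O)Nc2scc(n2)-c2ccc(N3C(CCC3=O)=O)cc2)cc1`, what does its transition state look like, and how high is its barrier?

In the substrate, the ring carbon C3 carries a methyl group and the ring carbon C5 carries an aryl ring. N2 and N6 flank C3, and N7 and N11 flank C5. In the methyl vinyl ether, C1 carries the methoxy group and C4 is a methylene end.

The drawing shows a cycloaddition of an alkene to a tetrazine, as far as the bicycle that still holds nitrogen.

Two bonds form, C5-C4 and C3-C1. C4-C1 turns into a single bond, and N2-N7 and N11-N6 each rise to a double bond. C3-N2, C3-N6, N7-C5 and C5-N11 drop to single bonds.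

The forecaster saw the drawings, the changing bonds, the method and the questions, and no number. The forecaster reasoned that the methoxy group would put the nucleophilic character on C4. It reasoned that the aryl ring would make C5 the more electrophilic ring carbon. It expected oxygen to stabilise partial cationic character on C1. The forecaster expected an asynchronous transition state with C5-C4 shorter than C3-C1. It reasoned that the strongly electron-poor ring and the methoxy group would lower the barrier. It expected the methyl and aryl groups to add some cost. The origin of both geometries and energies is OrbMol v2, which is a neural network potential. The potential stands in for ωB97M-V with def2-TZVPD. A small network taught on like steps at the potential's target DFT level corrected both geometries and energies.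

Now the transition state. The optimised structure has 2.00 Å for C5-C4 and 2.21 Å for C3-C1 in the transition state. The guess of 2.05 Å for C5-C4 was 0.05 Å too long. Turning to the bond at C1, the guess of 2.45 Å for C3-C1 proved 0.24 Å too long.

How far have the bonds changed? GFN2-xTB supplied charges and Wiberg bond orders. The forming pair shows a bond order of 0.41 for C5-C4 at the transition state and a bond order of 0.25 for C3-C1. Between the alkene carbons stands a bond order of 1.43 for C4-C1. In the ring, the nitrogen pairs show a bond order of 1.54 for N2-N7 and a bond order of 1.56 for N11-N6. The ring bonds at C5 show a bond order of 1.19 for N7-C5 and a bond order of 1.17 for C5-N11. Those at C3 show a bond order of 1.25 for C3-N2 and a bond order of 1.24 for C3-N6.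

Which partner gives up electrons? The methyl vinyl ether has given up electron density at the saddle point, and the substrate has taken up electron density at the saddle point.

What is the barrier? Barriers count from the separated molecules, in gas-phase electronic energy. The climb comes out as a 15.7 kcal/mol barrier. The blind guess of 10.0 kcal/mol for the barrier proved 5.7 kcal/mol too low. The barrier rests on a single initial conformer.

Where does the step finish? The calculation gives an energy change of -16.8 kcal/mol between the isolated, relaxed molecules of the two sides.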